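`CC(C)/[CH:9]=[S+:1]/[O-:6].C/[CH:8]=[CH:5]/OC(F)(F)F>>CC(C)[C@@H:9]1[S:1][O:6][C@H:8](C)[C@H:5]1OC(F)(F)F`

`CC(C)/[CH:9]=[S+:1]/[O-:6].CC/[CH:5]=[CH:8]/C>>CC[C@@H:5]1[C@@H:9](C(C)C)[S:1][O:6][C@H:8]1C`

Each of the two reactions drawn here, read from left to right, is a 1,3-dipolar cycloaddition of a sulfine (a thiocarbonyl oxide) to an alkene.

Both reactions start from the same sulfine. Its central atom, S1, carries a double bond to C9 and a single bond to O6, with a formal positive charge on S1 and a formal negative charge on O6. C9 also bears an isopropyl group and one hydrogen. The partner in each case is an open-chain alkene with a C5-C8 double bond, and C8 bears a methyl group and one hydrogen in both members. The bond changes are shared as well. A new C9-C5 bond forms at one end of the sulfine, and a new O6-C8 bond forms at the other. The C9-S1 double bond drops to a single bond, as does the C5-C8 double bond, and the formal charges on S1 and O6 are gone in the products. The one group that differs sits on C5, an atom that gains a bond: the trifluoromethoxy member has a trifluoromethoxy group there, attached through its oxygen, and the ethyl member has an ethyl group, attached through its methylene carbon. Each product is a saturated five-membered ring of one sulfur, one oxygen and three carbons, linked in the sequence S1, O6, C8, C5, C9. The ring carries the isopropyl group on C9, the methyl group on C8 and the group of its member on C5.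

The barriers are told in electronic energy, in the gas phase; no lower barrier is named where the two lie within 1.0 kcal/mol; a barrier means, for both members, the height above the separated molecules; one set of geometries, from B3LYP-D3(BJ)/def2-SVP, serves both levels. At B3LYP-D3(BJ)/def2-SVP, the trifluoromethoxy member has a barrier of 8.3 kcal/mol and the ethyl member one of 8.1 kcal/mol, a gap of 0.2 kcal/mol: too close to call. For the trifluoromethoxy member the barrier at B3LYP-D3(BJ)/def2-TZVP is 17.9 kcal/mol, for the ethyl member it is 16.5 kcal/mol: the two lie 1.4 kcal/mol apart, and the ethyl member has the lower barrier. Going from B3LYP-D3(BJ)/def2-SVP to B3LYP-D3(BJ)/def2-TZVP, the barrier of the trifluoromethoxy member moves by +9.6 kcal/mol, that of the ethyl member by +8.4 kcal/mol; the gap between the two, counted as the ethyl member's barrier less the trifluoromethoxy member's, changes from -0.2 kcal/mol to -1.4 kcal/mol, by 1.2 kcal/mol. Among 436 counted pairs that 356 reactions of the class form, the same change of level moves a barrier by 9.1 kcal/mol in the median and a pair's gap by 0.9 kcal/mol, sizes without sign; eight of ten gaps move by 1.5 kcal/mol or less; where the gap is called at B3LYP-D3(BJ)/def2-SVP, in 297 pairs, the order holds at B3LYP-D3(BJ)/def2-TZVP in 243, turns in none and is too close to call in 54; this pair is one of those counted. With a further pair of the class in view, carry the gap over from B3LYP-D3(BJ)/def2-SVP to B3LYP-D3(BJ)/def2-TZVP unchanged and allow 1.5 kcal/mol, which covers eight cases of ten; a single barrier is another matter: its median move, 9.1 kcal/mol, is at least twice the gap's, 0.9 kcal/mol; the 1.5 kcal/mol comes from the spread of the gaps' moves and holds nothing of the error of either level. With 1.2 kcal/mol, the move of this pair's gap lies within the 1.5 kcal/mol that eight of ten keep; too close to call at B3LYP-D3(BJ)/def2-SVP, the pair's order is called at B3LYP-D3(BJ)/def2-TZVP: the ethyl member has the lower barrier.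

How often such an estimate holds was counted on some computed cases of the class; for further cases it may hold less often.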